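The forecaster could see the drawn structures, the list of bonds that change, and what was being asked. It could see no energy, no distance and no bond order from the calculation.

The starting material is `CC(C)[C@H]1O[C@H]1C`, an epoxide with an isopropyl group on one ring carbon and a methyl group on the other. With labels it reads `C[CH:3](C)[C@H:5]1O[C@H:6]1[CH3:1]`. The products are the divinyl ether `[CH2:1]=[CH:6]O[CH:5]=[C:3](C)C` and a hydrogen molecule. Reading the two sides against each other, the ring bond C5-C6 breaks. The isopropyl carbon gives up its hydrogen, so C3-H3 breaks. The methyl carbon gives up one of its own, so C1-H1 breaks. The two hydrogens join, so H3-H1 forms. C3-C5 rises to a double bond, and C6-C1 rises to a double bond. The oxygen stays bonded to C5 and to C6 throughout. The reacting atoms H3, C3, C5, C6, C1 and H1 form a ring of six atoms at the transition state.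

The forecaster reasoned that giving up a carbon-carbon bond and two bonds from carbon to hydrogen in one motion would be costly. It reasoned that opening the three-membered ring would pay back part of that cost, and that the oxygen lone pair spread over both new alkenes would help the product side. The forecaster concluded that the barrier should come out below what it thought usual for a hydrogen loss of this type from an open chain. The forecaster argued that the two methyl groups on C3 would support the double bond growing there, while it thought that C1 would have no such help. It therefore expected H3 to have moved further from its carbon than H1 from its own at the transition state. The forecaster judged that all the bond changes would be partly developed and balanced, so it expected a transition state in the middle of the path.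

Now to the geometry. In the optimised reactant the tertiary hydrogen sits at a C3-H3 distance of 1.10 Å at the reactant end of the path, and the saddle point shows a C3-H3 distance of 1.61 Å at the transition state. For this bond, the forecast of 1.50 Å for C3-H3 came out 0.11 Å too short, which counts as a hit. On the methyl side the starting point is a C1-H1 distance of 1.10 Å at the reactant end of the path, and the stretched bond has a C1-H1 distance of 1.60 Å at the transition state. The forecast of 1.42 Å for C1-H1 came out 0.18 Å too short. The ring bond starts from a C5-C6 distance of 1.47 Å at the reactant end of the path and is found with a C5-C6 distance of 1.87 Å at the transition state. Between the two hydrogens there is an H3-H1 distance of 0.91 Å, to be set beside an H3-H1 distance of 0.76 Å at the product end of the path.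

The next question is how far each bond has come. A word on the bookkeeping: charges are IAO charges and bond orders are Wiberg bond orders in the IAO basis, at B3LYP-D3(BJ)/def2-SVP. On the two bonds from carbon to hydrogen, C3-H3 has made 68% of its change in bond order at the transition state, and C1-H1 has made 67% of its change in bond order. For the other two, C5-C6 has made 58% of its change in bond order, and H3-H1 has made 59% of its change in bond order. Over the whole set, the four forming and breaking bonds have made 63% of their change in bond order on average. As to where the saddle point lies, the blind forecast that the transition state would be central does not hold: this is a late transition state.

What remains is the height of the climb. For the energies, the level is ωB97M-V/def2-TZVP//B3LYP-D3(BJ)/def2-SVP in the gas phase and the energies are given in electronic energy, unless something else is named; a barrier is counted from the minimum at the reactant end of the path. From end to end the calculation finds a 33.0 kcal/mol reaction energy in electronic energy between the minima at the two ends of the path at ωB97M-V/def2-TZVP//B3LYP-D3(BJ)/def2-SVP in the gas phase. The saddle point itself stands at a barrier in electronic energy above the minimum at the reactant end of the path at ωB97M-V/def2-TZVP//B3LYP-D3(BJ)/def2-SVP in the gas phase that comes to 81.6 kcal/mol. Against that value, the blind forecast of 46.0 kcal/mol for the barrier in electronic energy above the minimum at the reactant end of the path at ωB97M-V/def2-TZVP//B3LYP-D3(BJ)/def2-SVP in the gas phase came out 35.6 kcal/mol too low.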